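A: Seeing `CCO[C:8]1=[C:3](OC)[C@H:1]2CC[C@@H:4]1[C:6]2=[O:7]>>CCO[C:8]1=[CH:4]CC[CH:1]=[C:3]1OC.[C-:6]#[O+:7]`, the forecaster thought at once of the one-carbon bridge that carries the carbonyl group.

B: Read the drawing for me before we go further.

A: The drawn skeleton holds a six-membered ring with a one-carbon bridge across it. C6 is the ketone carbon, double-bonded to O7 and joined to C1 and C4. C1 is joined to C3, and C4 to C8. C3 and C8 share the ring's double bond. C3 bears a methoxy group and C8 an ethoxy group. Two methylene groups complete the ring between C1 and C4.

B: And the right-hand side?

A: The products are `CCO[C:8]1=[CH:4]CC[CH:1]=[C:3]1OC` and `[C-:6]#[O+:7]`. C1-C6 and C4-C6 break. C1-C3 rises to a double bond, C8-C4 rises to a double bond, C6-O7 rises to a triple bond, and C3-C8 drops to a single bond.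

The step drawn here, read from left to right, is a cheletropic loss of carbon monoxide from a cyclic ketone to a diene.

B: What did the forecaster make of the two oxygen groups on the alkene?

A: It reasoned that they would act as donors. They should raise the filled pi system that meets the departing carbon, and that should ease the loss of carbon monoxide.

B: What did that mean for the height of the climb?

A: The forecaster expected that help and the gain of conjugation to bring the barrier beneath that of less activated systems.

B: Would the two breaking bonds differ?

A: The forecaster judged the difference between ethoxy and methoxy to be negligible. Both bonds should then stretch almost in step to nearly the same length.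

B: Where along the path would the saddle point sit?

A: The forecaster assumed that the gain of conjugation would keep it from coming late. With diene formation substantial but incomplete and the carbonyl fragment still bent, the transition state should be central.

B: Now the calculation. What are its energies counted against?

A: Unless something else is named, an energy here is a free energy (low modes after Grimme, 1 M) at B3LYP-D3(BJ)/def2-SVP in the gas phase, and a barrier is counted from the reactant at its lowest located minimum. The step has a reaction energy of -5.5 kcal/mol in free energy (low modes after Grimme, 1 M) between the separate, relaxed molecules of the two sides at B3LYP-D3(BJ)/def2-SVP in the gas phase.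

B: And the climb on the way there?

A: The calculation gives a barrier in free energy (low modes after Grimme, 1 M) above the reactant at its lowest located minimum at B3LYP-D3(BJ)/def2-SVP in the gas phase that comes to 32.8 kcal/mol. The blind forecast of 28.0 kcal/mol for the barrier in free energy (low modes after Grimme, 1 M) above the reactant at its lowest located minimum at B3LYP-D3(BJ)/def2-SVP in the gas phase was 4.8 kcal/mol too low.

B: Is there a true saddle point behind that number?

A: The optimised structure has a single imaginary frequency of 484i cm-1, and the path runs in one stage.

B: Take the bond from C6 to C1.

A: The computed path begins with C1-C6 at 1.54 Å at the reactant end of the path and arrives at C1-C6 at 2.16 Å at the transition state. The forecast of 2.12 Å for C1-C6 was 0.04 Å too short, which counts as a hit.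

B: And the other bridge bond?

A: That one opens with C4-C6 at 1.54 Å at the reactant end of the path and comes to C4-C6 at 1.94 Å at the transition state. The forecast of 2.10 Å for C4-C6 was 0.16 Å too long. Between the two, C4-C6 at the transition state, 1.94 Å, is shorter than C1-C6, 2.16 Å.

B: How is the motion shared in the mode that crosses the saddle?

A: C1-C6 makes up 37% of the stretching of the two breaking bonds in the imaginary mode, and C4-C6 makes up 63% of the stretching of the two breaking bonds in the imaginary mode.

B: What of the ring and the carbonyl group at that point?

A: For what comes now, by bond order is meant the Wiberg bond order in the IAO basis, by charge the IAO charge. The ring carries C1-C3 with a bond order of 1.36 at the transition state, C8-C4 with a bond order of 1.27 and C3-C8 with a bond order of 1.26. The bridge has C6-O7 with a bond order of 2.14.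

B: Where does the charge sit?

A: The bridge carbon carries 0.40 e on C6 at the reactant end of the path and then 0.16 e on C6 at the transition state. Its neighbour on one side shows -0.18 e on C1 at the reactant end of the path and -0.18 e on C1 at the transition state. The neighbour on the other side shows -0.18 e on C4 at the reactant end of the path and -0.17 e on C4 at the transition state.

B: How far have the two breaking bonds come at the saddle point?

A: The saddle point holds C1-C6 with a bond order of 0.37 and C4-C6 with a bond order of 0.50. C1-C6 stands at 60% of its change in bond order, and C4-C6 stands at 46% of its change in bond order. On average the two breaking bonds stand at 53% of their change in bond order.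

B: And the look of the transition state as a whole?

A: The blind forecast that the transition state would be central holds: this is a central transition state.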